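Look at the two molecules before anything else. In `C/[N+:5]([CH2-:2])=[CH:4]/C#N` the nitrogen N5 bears a methyl group and sits between two carbon ends. C2 is a bare methylene end drawn with the negative charge, and C4 bears a cyano group. In `O=C(C(F)(F)F)[CH:6]=[CH2:9]` the alkene carbon C6 is attached to the carbonyl carbon of a trifluoromethyl ketone, and C9 is the free methylene end. What must happen to reach `C[N:5]1[CH2:2][CH2:9][C@H:6](C(=O)C(F)(F)F)[C@@H:4]1C#N`? C4-C6 forms and C2-C9 forms, and a five-membered ring results.

How high would you put the barrier from the structures alone? The forecaster reasoned that C2 would be the nucleophilic end and C9 the electrophilic site. It reasoned that the cyano group should steady the ylide and cost something, but that the pull of the trifluoromethyl ketone should outweigh this. A very low climb was expected. For the reaction energy the forecaster argued that two sigma bonds would replace two pi bonds and that the separated charges would vanish, so a strong release of energy was expected.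

Now you need a convention: energies are given in electronic energy at ωB97M-V/def2-TZVP//B3LYP-D3(BJ)/def2-SVP in the gas phase, unless something else is named, and a barrier is counted from the separated molecules. For this exo saddle point, with the ketone's carbonyl group s-cis to the reacting C6-C9 double bond, the calculation finds a barrier of -3.9 kcal/mol in electronic energy above the separated molecules at ωB97M-V/def2-TZVP//B3LYP-D3(BJ)/def2-SVP in the gas phase. On the height of the climb, the blind forecast of 5.0 kcal/mol for the barrier in electronic energy above the separated molecules at ωB97M-V/def2-TZVP//B3LYP-D3(BJ)/def2-SVP in the gas phase was 8.9 kcal/mol too high. The ring closure itself comes with a reaction energy of -61.5 kcal/mol in electronic energy between the separate, relaxed molecules of the two sides at ωB97M-V/def2-TZVP//B3LYP-D3(BJ)/def2-SVP in the gas phase. The blind forecast of -50.0 kcal/mol for the reaction energy in electronic energy between the separate, relaxed molecules of the two sides at ωB97M-V/def2-TZVP//B3LYP-D3(BJ)/def2-SVP in the gas phase was 11.5 kcal/mol too high.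

Is that the only barrier you can quote? Walk through the kinds of energy. Zero-point energy brings you to a barrier of -2.5 kcal/mol in electronic energy with zero-point energy above the separated molecules at ωB97M-V/def2-TZVP//B3LYP-D3(BJ)/def2-SVP in the gas phase. Next comes a barrier of -3.0 kcal/mol in enthalpy above the separated molecules at ωB97M-V/def2-TZVP//B3LYP-D3(BJ)/def2-SVP in the gas phase. The free energy of activation is the free energy of the transition state minus that of the starting molecules, thermal and entropic terms included. Here you get a barrier of 10.2 kcal/mol in free energy (harmonic, 1 atm) above the separated molecules at ωB97M-V/def2-TZVP//B3LYP-D3(BJ)/def2-SVP in the gas phase. With the low modes treated differently you have a barrier of 11.1 kcal/mol in free energy (low modes after Grimme, 1 atm) above the separated molecules at ωB97M-V/def2-TZVP//B3LYP-D3(BJ)/def2-SVP in the gas phase. Change the standard state as well and you arrive at a barrier of 9.2 kcal/mol in free energy (low modes after Grimme, 1 M) above the separated molecules at ωB97M-V/def2-TZVP//B3LYP-D3(BJ)/def2-SVP in the gas phase.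

What do other levels say of the same geometries? You find that with the saddle point and the minima on both sides kept as optimised at B3LYP-D3(BJ)/def2-SVP, the barrier in electronic energy above the separated molecules in the gas phase comes to -8.5 kcal/mol at B3LYP-D3(BJ)/def2-SVP, -7.3 kcal/mol at M06-2X/6-31G(d), -4.2 kcal/mol at M06-2X/def2-TZVP, -8.5 kcal/mol at PBE0-D3(BJ)/def2-SVP and -3.9 kcal/mol at ωB97M-V/def2-TZVP. Against the geometry's own level, in electronic energy in the gas phase, the change from B3LYP-D3(BJ)/def2-SVP to M06-2X/def2-TZVP//B3LYP-D3(BJ)/def2-SVP raises the barrier, counted from the separated molecules, by 4.3 kcal/mol. And the medium? For acetonitrile, going from the gas phase to the SMD (solvation model based on density) continuum model of acetonitrile at B3LYP-D3(BJ)/def2-SVP, in electronic energy, lowers the barrier, counted from the separated molecules, by 1.4 kcal/mol. For toluene, going from the gas phase to the SMD (solvation model based on density) continuum model of toluene at B3LYP-D3(BJ)/def2-SVP, in electronic energy, moves the barrier, counted from the separated molecules, by 0.2 kcal/mol, which counts as about the same.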